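In `C/[CH:1]=[CH:3]/[CH2:6][CH2:4]/[CH:2]=[CH:9]/C=O>>C[C@H:1]([CH:3]=[CH2:6])[C@@H:9](C=O)[CH:2]=[CH2:4]` one bond has to be made, C1-C9, and one has to be broken, C6-C4.

The step drawn here, read from left to right, is a Cope rearrangement.

What is the starting molecule? Read it along the chain: a methyl group on C1, the double bond from C1 to C3, the two methylene carbons C6 and C4 joined by a single bond, the double bond from C2 to C9, and an aldehyde group on C9. That makes an open chain of eight carbons with no ring as drawn, and both of its carbon-carbon double bonds are drawn trans.

Which atoms react? Six carbons, in the order C1, C3, C6, C4, C2, C9, and the two ends of that row are the atoms that meet. What happens along the row? C1-C9 forms between those two ends. C6-C4, the single bond in the middle of the row, breaks. C1-C3 drops to a single bond, and C2-C9 drops to a single bond as well. C3-C6 rises to a double bond, and C4-C2 rises to a double bond too.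

What do you find in the product? It is again open-chain, now branched, and C1 and C9 are directly bonded. C1 bears the methyl group, one hydrogen and a vinyl group made of C3 and C6. C9 bears the aldehyde group, one hydrogen and a vinyl group made of C2 and C4. Both C1 and C9 are stereocentres as drawn. C6 and C4, once neighbours, are now the methylene ends of the two separate vinyl groups.

And what sits at the reacting atoms? The groups stand at the two ends of the row: the methyl group on C1, the aldehyde group on C9. In the reactant the aldehyde group is joined directly to the double bond from C2 to C9. The four inner atoms C3, C6, C4 and C2 carry hydrogen alone. The shape at the saddle point is a boat, with the reacting atoms forming a ring of six atoms and the aldehyde group turned s-trans to the reacting double bond from C2 to C9.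

At B3LYP-D3(BJ)/def2-SVP in the gas phase: electronic energies, counted from the minimum at the reactant end of the path; a bond's progress is the share made of its change in Wiberg bond order between the path's two ends.

37.9 kcal/mol is the barrier, +9.8 kcal/mol the reaction energy.

At the saddle point C1-C9 measures 2.36 Å (bond order 0.32) and C6-C4 measures 2.49 Å (bond order 0.24).

At the saddle point the two forming and breaking bonds have come 55% of their way on the mean; its class, 509 steps computed alike, has a median of 49%, with eight of ten from 47% to 53%: this step lies over the upper end of that span.

Cut in two at their median reaction energy, -2.0 kcal/mol, these steps part so: the half with the lower reaction energies has its saddle points at a median of 48%, the other half at 50%: in this class the bonds have come less far at the saddle points of the steps with the lower reaction energies; this step is of the half with the higher reaction energies.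

Three classes, computed alike and ordered by their median reaction energies, each with that median and, behind it, the median of how far the bonds have come at its saddle points: 120 steps of the kind an epoxidation of an alkene by a peracid (the Prilezhaev reaction): -52.6 kcal/mol, 28%; 54 steps of the kind a ring closure of an alpha-diazoimine to a 1,2,3-triazole: -22.4 kcal/mol, 20%; this step's own class, 509 steps: -2.0 kcal/mol, 49%.

In this step's class the bonds have come within 4 points of the class's median in eight of ten or more of the steps: so much to allow for on a next step of the class; less far the lower that next step's reaction energy. This step's barrier is better taken from ωB97M-V/def2-TZVP, which on the same geometries gives 46.6 kcal/mol.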